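Look first at what sits on the reacting atoms. In `[CH2:7]=[CH:4]/[CH:6]=[CH:3]/OC(C)=O` an acetoxy group stands on C3, at one end of the carbon chain C3, C6, C4, C7, and C7 is an unsubstituted methylene end. In `[CH2:8]=[C:9](C)C(=O)C(F)(F)F` C8 is a methylene end too, and C9, at the other end of its double bond, carries a methyl group and a trifluoroacetyl group. Write the step out: `CC(=O)O/[CH:3]=[CH:6]/[CH:4]=[CH2:7].C[C:9](C(=O)C(F)(F)F)=[CH2:8]>>CC(=O)O[C@@H:3]1[CH:6]=[CH:4][CH2:7][CH2:8][C@@:9]1(C)C(=O)C(F)(F)F`.

The step drawn here, read from left to right, is a Diels-Alder reaction.

What has to change? C7-C8 forms and C3-C9 forms, so the product holds a six-membered ring in which C3, with its acetoxy group, is bonded to C9, with its methyl and trifluoroacetyl groups. C7-C4, C6-C3 and C8-C9 each drop to a single bond, and C4-C6 rises to a double bond.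

Where was the saddle point located? At B3LYP-D3(BJ)/def2-SVP, and the minima on both sides were optimised there as well. In that optimised saddle point the reacting atoms form a ring of six atoms, and its shape is exo, with the trifluoroacetyl carbonyl group s-cis to the C8-C9 double bond.

Two questions are open now. How high is the barrier, and how far does its number differ from one level to the next?

What follows is electronic energy at B3LYP-D3(BJ)/def2-SVP in the gas phase, with each barrier counted from the separated molecules, wherever nothing else is named. On the level of the optimisation, the climb comes out as a barrier of 5.9 kcal/mol in electronic energy above the separated molecules at B3LYP-D3(BJ)/def2-SVP in the gas phase. For the whole step the calculation gives a reaction energy of -41.3 kcal/mol in electronic energy between the separate, relaxed molecules of the two sides at B3LYP-D3(BJ)/def2-SVP in the gas phase.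

What comes of a single point on those same geometries? Take M06-2X/6-31G(d) next. The climb there is a barrier of 9.9 kcal/mol in electronic energy above the separated molecules at M06-2X/6-31G(d)//B3LYP-D3(BJ)/def2-SVP in the gas phase. The whole step comes to a reaction energy of -48.0 kcal/mol in electronic energy between the separate, relaxed molecules of the two sides at M06-2X/6-31G(d)//B3LYP-D3(BJ)/def2-SVP in the gas phase. In electronic energy in the gas phase, the change from B3LYP-D3(BJ)/def2-SVP to M06-2X/6-31G(d)//B3LYP-D3(BJ)/def2-SVP raises the barrier, counted from the separated molecules, by 4.0 kcal/mol.

And the remaining level? With single points at ωB97X-D/def2-SVP, you find a barrier of 10.4 kcal/mol in electronic energy above the separated molecules at ωB97X-D/def2-SVP//B3LYP-D3(BJ)/def2-SVP in the gas phase. The step as a whole stands at a reaction energy of -49.2 kcal/mol in electronic energy between the separate, relaxed molecules of the two sides at ωB97X-D/def2-SVP//B3LYP-D3(BJ)/def2-SVP in the gas phase. In electronic energy in the gas phase, the change from B3LYP-D3(BJ)/def2-SVP to ωB97X-D/def2-SVP//B3LYP-D3(BJ)/def2-SVP raises the barrier, counted from the separated molecules, by 4.5 kcal/mol.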